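Question: how does `CCNC(C)N` split off methane, and in what manner do the three bonds that are made or broken change along the path?

Answer. Start at the reactant end, with every bond as drawn in `C[CH2:3][NH:5][CH:7](N)[CH3:9]`. The nitrogen N5 sits between two carbons. On one side is C3, which carries the hydrogen H3 and a methyl group. On the other side is C7, which carries an amino group and the methyl carbon C9. The products are `C/[CH:3]=[NH+:5]/[CH-:7]N` and methane, `[CH4:9]`. Reading one side against the other gives the list of changes. C7-C9 breaks, and the methyl group leaves C7. C3-H3 breaks, and the hydrogen leaves C3. C9-H3 forms, and this new bond completes the methane. In the drawn product C3-N5 rises to a double bond, N5 bears a positive formal charge and C7 a negative one. The reacting atoms C3, H3, C9, C7 and N5 close a ring of five atoms at the transition state.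

Three things are open. Where on the path does the transition state lie? Does the hydrogen leave C3 as it arrives at C9, or are these separate events? How high is the barrier?

Two conventions are needed for the walk along the path: the bond orders are of Wiberg's kind, in the IAO basis, and energies are given in electronic energy at B3LYP-D3(BJ)/def2-SVP in the gas phase, unless something else is named, and a barrier is counted from the minimum at the reactant end of the path.

The place to look now is the methyl carbon C9, its distance from C7 and the hydrogen it is to receive: at 51% of the stretch of the path in which the bonds change the electronic energy at B3LYP-D3(BJ)/def2-SVP in the gas phase is 61.7 kcal/mol above the minimum at the reactant end of the path, with C9-H3 at 1.83 Å (bond order 0.13), C7-C9 at 2.47 Å (0.50), C3-H3 at 1.13 Å (0.81).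

As for the saddle point, the transition state lies at 65% of the stretch of the path in which the bonds change. Judged by the bonds, judged by how far the bond changes have come, the transition state is central.

The next thing to look at is H3 itself, between C3 and C9, beyond the saddle point: at 76% of the stretch of the path in which the bonds change the electronic energy at B3LYP-D3(BJ)/def2-SVP in the gas phase is 61.0 kcal/mol above the minimum at the reactant end of the path, with C9-H3 at 1.13 Å (bond order 0.81), C7-C9 at 2.60 Å (0.08), C3-H3 at 1.72 Å (0.16).

For the two bonds to the hydrogen, the calculation finds that along the path C9-H3 and C3-H3 change together. On the manner of the whole change, along the path the bonds change in one stage.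

What remains is the height of the climb. The top of this path corresponds to a 69.2 kcal/mol barrier in electronic energy above the minimum at the reactant end of the path at B3LYP-D3(BJ)/def2-SVP in the gas phase. A single-point energy on the same geometries yields a 78.6 kcal/mol barrier in electronic energy above the minimum at the reactant end of the path at ωB97M-V/def2-TZVP//B3LYP-D3(BJ)/def2-SVP in the gas phase.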